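`C1CC1[C:3]#[N+:6][CH2-:7].Fc1cc(F)cc([C:5]#[N:2])c1`

The bonds to be made are C3-C5 and C7-N2 in `C1CC1[C:3]#[N+:6][CH2-:7].Fc1cc(F)cc([C:5]#[N:2])c1>>Fc1cc(F)cc([C:5]2=[N:2][CH2:7][N:6]=[C:3]2C2CC2)c1`; no bond has to break outright. C3 carries the cyclopropyl ring and is triply bonded to N6, which bears the positive formal charge. N6 is joined to C7, the methylene carbon with the negative formal charge. In the other molecule, C5 is triply bonded to N2 and attached to a benzene ring with two fluorine atoms. The chain C3, N6, C7 spans the cyano group, with C3 bonding to C5 and C7 bonding to N2. The triple bonds C5-N2 and C3-N6 are drawn as double bonds in the product. The drawn product, `Fc1cc(F)cc(C2=NCN=C2C2CC2)c1`, contains a new five-membered ring and has no formal charges. As drawn, from left to right, this step is a 1,3-dipolar cycloaddition of a nitrile ylide to a cyano group.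

How high is the barrier of this step? From which starting point is it counted, and how far does the figure move when the same structures are treated at other levels? For the answers, unless the sentence names something else, read every energy as electronic energy at ωB97M-V/def2-TZVP on geometries from B3LYP-D3(BJ)/def2-SVP in the gas phase and every barrier as measured from the separated molecules. The step has a barrier that comes to 6.4 kcal/mol above the separated molecules, in electronic energy at ωB97M-V/def2-TZVP//B3LYP-D3(BJ)/def2-SVP in the gas phase.

The two molecules can also meet in a complex, a minimum at the reactant end of the path, and that minimum is a second starting point for the count. The same saddle point carries a barrier that comes to 11.8 kcal/mol above the complex of the two partners, in electronic energy at ωB97M-V/def2-TZVP//B3LYP-D3(BJ)/def2-SVP in the gas phase. The distance between the two zeros can also be stated for the level of the geometries. Counted from the complex of the two partners the barrier in electronic energy at B3LYP-D3(BJ)/def2-SVP in the gas phase is 7.4 kcal/mol higher than counted from the separated molecules. One caution: in a basis of this size each partner borrows the other's basis functions once the two are close, which lowers the complex and the transition state by a few kcal/mol against the separated molecules (basis-set superposition).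

The level of theory is the next thing to vary, with the structures held fixed. One set of structures, the saddle point and the minima on both sides as optimised at B3LYP-D3(BJ)/def2-SVP, gives a barrier in electronic energy above the separated molecules in the gas phase of 4.0 kcal/mol at B3LYP-D3(BJ)/def2-SVP, 2.4 kcal/mol at B3LYP-D3(BJ)/6-31G(d), 7.4 kcal/mol at M06-2X/def2-TZVP, 4.3 kcal/mol at PBE0-D3(BJ)/def2-TZVP and 6.4 kcal/mol at ωB97M-V/def2-TZVP. Set against the level of the geometries, from B3LYP-D3(BJ)/def2-SVP to B3LYP-D3(BJ)/6-31G(d)//B3LYP-D3(BJ)/def2-SVP the barrier, counted from the separated molecules, falls by 1.6 kcal/mol; both barriers are in electronic energy in the gas phase. Next, from B3LYP-D3(BJ)/def2-SVP to M06-2X/def2-TZVP//B3LYP-D3(BJ)/def2-SVP the barrier, counted from the separated molecules, rises by 3.4 kcal/mol; both barriers are in electronic energy in the gas phase. Then, from B3LYP-D3(BJ)/def2-SVP to PBE0-D3(BJ)/def2-TZVP//B3LYP-D3(BJ)/def2-SVP the barrier, counted from the separated molecules, moves by 0.3 kcal/mol: the two values count as about the same; both barriers are in electronic energy in the gas phase.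

The last question is where the step goes, from the open chain and the cyano group to the closed ring. The path has a -55.4 kcal/mol reaction energy between the minima at the two ends of the path, in electronic energy at B3LYP-D3(BJ)/def2-SVP in the gas phase. It also has a -60.8 kcal/mol reaction energy between the minima at the two ends of the path, in electronic energy at ωB97M-V/def2-TZVP//B3LYP-D3(BJ)/def2-SVP in the gas phase.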